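Let us put the ring on the board, `N[C@H:2]1[C:5](=O)[CH2:9][CH2:4]1`, and begin where the forecaster began. The forecaster thought of a four-membered ring that comes apart across two opposite bonds. C2-C5 breaks and C9-C4 breaks, and what remains is `[CH2:4]=[CH:2]N` on one side and `[CH2:9]=[C:5]=O` on the other. In the drawn products C2-C4 rises to a double bond, and C9-C5 rises to a double bond as well. The four reacting carbons are the four ring atoms themselves.

We read off where the groups sit. The amino group stands on C2. C5 carries the carbonyl oxygen. C9 and C4 are methylene carbons.

The forecaster reasoned that the substituents would decide which of the two cleavages runs ahead. It reasoned that stretching C2-C5 should push electron density toward the carbonyl side and leave C2 short of electrons. The forecaster argued that the nitrogen lone pair would stabilise just that C2. C2-C5 was therefore expected to be the much more stretched of the two at the saddle point. The forecaster held that C9-C4 would have no such help and should stay closer to its starting length. For the barrier, the forecaster assumed that the amino group should bring the climb down from what an unsubstituted ring would need. On the position, the forecaster judged that the saddle point should lie late, since it expected an uphill step in which the second bond would have to be committed before the fragments part.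

Now we turn to the geometry. In the starting ring the calculation gives a C2-C5 distance of 1.55 Å at the reactant end of the path and a C9-C4 distance of 1.56 Å. At the saddle point the calculation gives C2-C5 at 1.77 Å and C9-C4 at 2.44 Å at the transition state. It is a proper saddle point with a single imaginary frequency of 500i cm-1, and within that mode C2-C5 makes up 69% of the stretching of the two breaking bonds in the imaginary mode.

How far has each bond gone? A word on terms is needed here: by bond order is meant the Wiberg bond order in the IAO basis, by charge the IAO charge, at B3LYP-D3(BJ)/def2-SVP. With that settled, the calculation finds that C2-C5 has made 37% of its change in bond order at the transition state, while C9-C4 has made 65% of its change in bond order. For the sequence, along the path C2-C5 lags behind C9-C4, and along the path the bonds change in one stage. The two bonds that stay in the fragments show a bond order of 1.26 for C2-C4 at the transition state and a bond order of 1.39 for C9-C5. The calculation also gives a synchronicity of 0.73 at the transition state.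

What of the charge on the carbon that bears the amino group? The calculation gives a charge of -0.05 e on C2 at the reactant end of the path and a charge of -0.05 e on C2 at the transition state. On the methylene carbon next to the carbonyl group it gives a charge of -0.32 e on C9 at the reactant end of the path and a charge of -0.38 e on C9 at the transition state.

Next come the energies, and we fix the convention before we write any: the level is M06-2X/def2-TZVP//B3LYP-D3(BJ)/def2-SVP in the gas phase and the energies are given in electronic energy, unless something else is named; a barrier is counted from the minimum at the reactant end of the path. The calculation gives a barrier of 54.2 kcal/mol in electronic energy above the minimum at the reactant end of the path at M06-2X/def2-TZVP//B3LYP-D3(BJ)/def2-SVP in the gas phase. Across the whole step it gives a reaction energy of 15.8 kcal/mol in electronic energy between the minima at the two ends of the path at M06-2X/def2-TZVP//B3LYP-D3(BJ)/def2-SVP in the gas phase.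

We can now go down the board item by item. On the bond next to the amino group: the blind forecast of 2.35 Å for C2-C5 at the transition state came out 0.58 Å too long. On the bond between the methylene carbons: the forecast of 1.95 Å for C9-C4 came out 0.49 Å too short. On the height of the climb: the blind forecast of 42.0 kcal/mol for the barrier in electronic energy above the minimum at the reactant end of the path at M06-2X/def2-TZVP//B3LYP-D3(BJ)/def2-SVP in the gas phase came out 12.2 kcal/mol too low. On where the saddle point lies along the path, the calculation finds that the two breaking bonds have made 51% of their change in bond order on average at the transition state, and the blind forecast that the transition state would be late does not hold: the transition state is central.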